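In the diazo compound `O=S(=O)(c1ccccc1)[CH:5]=[N+:8]=[N-:1]`, the carbon C5 carries one hydrogen and a phenylsulfonyl group, attached through sulfur. C5 is doubly bonded to N8, the middle nitrogen of the chain, and N1 stands at the end of that chain. In methyl vinyl sulfide, `CS[CH:4]=[CH2:9]`, the alkene carbon C4 carries one hydrogen and a methylthio group, also attached through sulfur, while C9 is a methylene end with two hydrogens. The reaction as drawn is `O=S(=O)(c1ccccc1)[CH:5]=[N+:8]=[N-:1].CS[CH:4]=[CH2:9]>>CS[C@@H:4]1[N:1]=[N:8][C@@H:5](S(=O)(=O)c2ccccc2)[CH2:9]1`. As drawn, from left to right, this step is a 1,3-dipolar cycloaddition of a diazo compound to an alkene.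

Two bonds form between the molecules. C5-C9 joins the diazo carbon to the methylene end of the alkene, and N1-C4 joins the end nitrogen to the alkene carbon that bears the methylthio group. The drawing thus pairs the sulfonyl-bearing carbon with the unsubstituted alkene carbon, and the sulfur-bearing alkene carbon with the nitrogen end of the diazo chain. C5-N8 drops to a single bond, and C4-C9 drops to a single bond. N1-N8 is drawn as a double bond on both sides of the arrow. The formal charges of the diazo chain, plus on N8 and minus on N1, are absent from the drawn product. The bonds from carbon to the two sulfur groups are untouched in the drawing.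

The product is a neutral five-membered ring that holds the two nitrogens as neighbours. In it, C4 bears the methylthio group and one hydrogen, C5 bears the phenylsulfonyl group and one hydrogen, and both are drawn as defined stereocentres.

Geometries from B3LYP-D3(BJ)/def2-SVP; on them electronic energies in the gas phase, barriers from the separated molecules. 17.5 kcal/mol at B3LYP/def2-SVP, 9.0 kcal/mol at B3LYP-D3(BJ)/def2-SVP: this step's barrier moves by -8.5 kcal/mol between the two. The 633 steps of its class computed alike show -8.4 kcal/mol in the median for that change, eight of ten between -10.2 kcal/mol and -6.8 kcal/mol: this step lies inside that span. A next step of this class computed alike: its barrier at B3LYP/def2-SVP plus the class's median, give or take 1.8 kcal/mol, is what to expect at B3LYP-D3(BJ)/def2-SVP: it held in eight of ten or more of these steps. Held against this step: the sum, 9.1 kcal/mol, lies 0.1 kcal/mol from the barrier at B3LYP-D3(BJ)/def2-SVP, 9.0 kcal/mol: inside the allowance.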